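How high is the barrier when this amide turns about its carbon-nitrogen bond? Look at the drawing before any energy: `c1c(F)ccc(CNC(c2[n:3][c:7](c3c(c2O)nccc3)[N:2]([C:6]([CH3:4])=[O:1])[CH3:5])=O)c1`. The source of both geometries and energies is the neural network potential OrbMol v2. The core is a fused pair of aromatic rings, each holding a ring nitrogen. The ring with N3 carries a hydroxyl group and, on the carbon next to N3, a carboxamide whose nitrogen bears a fluorobenzyl arm. On the other side of N3 stands C7, and from C7 hangs the part we follow. No bond forms or breaks: this is a turn around the bond from carbon to nitrogen in an N-aryl amide. The bond in question is C6-N2. C6 carries the carbonyl oxygen O1 and the methyl group C4. N2 carries the methyl group C5 and the ring carbon C7. The amide nitrogen has no hydrogen, and all its neighbours are carbons. C7 has N3 as a neighbour and, opposite it, a ring-fusion carbon.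

The drawing leaves several things open. Which group on N2 faces O1 at each end of the motion? What happens to C6-N2 on the way up? Does the aromatic ring stay still while the amide turns? How does N2 itself respond? And what does the whole trip cost?

Take the ends of the motion first. C5 and C7 trade places: C5 is on the side of O1 in the starting form, C7 in the final form. The torsion O1-C6-N2-C5 goes from about 5° in the starting form to 70° at the top of the barrier and to about 165° in the final form. The torsion O1-C6-N2-C7 goes from about 175° in the starting form to -83° at the top of the barrier and to about 10° in the final form. At the top of the barrier C5 and C7 straddle the carbonyl plane and lean toward O1. Now look at the bonds around the carbonyl carbon. C6-N2 is 1.38 Å in the starting form, 1.44 Å at the top of the barrier and 1.38 Å in the final form. C6-C4 reads 1.50 Å at the top of the barrier, against 1.51 Å in the starting form and 1.51 Å in the final form. Next comes the nitrogen. In the starting form the angle sum at N2 is 359°, at the top of the barrier about 355°, in the final form 356°. Then comes the ring. N2-C7 turns as well on the way. The departure from flat about N2-C7 passes from about 85° through about 15° at the top of the barrier to about 65°.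

Now for the cost. OrbMol v2 imitates ωB97M-V with def2-TZVPD. The energies below belong to these same structures. Barriers start from the first minimum, in gas-phase electronic energy, save where noted. The rotation climbs over a barrier of 17.6 kcal/mol in electronic energy. A single starting conformer underlies the barrier. With thermal terms included, the same climb carries a barrier of 18.8 kcal/mol in free energy (298 K, one atmosphere, low modes treated after Grimme). Only one of the two ways over the top was calculated. The final form sits behind a return barrier of 16.2 kcal/mol in electronic energy. The step ends 1.4 kcal/mol above its start in electronic energy. In free energy at 298 K, end minus start is 2.8 kcal/mol.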